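Let us go through this case together, and you start with what sits on the reacting atoms in `[CH:9]#[N+:8][O-:2].c1coc([CH:3]=[O:5])n1>>c1coc([C@H:3]2[O:2][N:8]=[CH:9][O:5]2)n1`. On the left you have two molecules. In the first, C9 carries a single hydrogen and is joined to N8, and N8 carries O2. The formal charges are plus on N8 and minus on O2. In the second, C3 is an aldehyde carbon: it carries a hydrogen and a double bond to O5. Its third neighbour belongs to a ring. That substituent is a five-membered ring with one oxygen and one nitrogen in it, and the ring carbon between those two atoms is the attachment point.

The step drawn here, read from left to right, is a 1,3-dipolar cycloaddition of a nitrile oxide to a carbonyl group.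

Now read across to the right, and you see that two bonds form: C9-O5 and O2-C3. O5-C3 drops to a single bond. C9-N8 is drawn triple on the left and double on the right. The molecule on the right has a new ring of five atoms and carries no formal charges as drawn. Its ring members are C3, O2, N8, C9 and O5. C3 keeps its hydrogen and its substituent, and C9 keeps its hydrogen.

You need two conventions from here on. For all that comes, the level is B3LYP-D3(BJ)/def2-SVP in the gas phase and the energies are given in electronic energy, unless something else is named; a barrier is counted from the complex of the two partners. Also, by bond order is meant the Wiberg bond order in the IAO basis.

How long are C9-O5 and O2-C3 at the opening of the stretch? 2% into the stretch of the path in which the bonds change, the electronic energy at B3LYP-D3(BJ)/def2-SVP in the gas phase stands at 7.4 kcal/mol above the complex of the two partners; C9-O5 is 2.38 Å long (bond order 0.05), O2-C3 is 2.49 Å long (0.07).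

Where does the transition state lie? The transition state lies at 38% of the stretch of the path in which the bonds change.

How far have the bond changes come there? Judged by how far the bond changes have come at the transition state, 31% on average (under 40% early, over 60% late), the transition state is early; the per cent of the stretch says where it lies on the way, which is another measure.

And how high is that saddle point? The calculation finds a barrier of 17.6 kcal/mol in electronic energy above the complex of the two partners at B3LYP-D3(BJ)/def2-SVP in the gas phase. Beside that stands a barrier of 18.8 kcal/mol in electronic energy above the complex of the two partners at ωB97M-V/def2-TZVP//B3LYP-D3(BJ)/def2-SVP in the gas phase.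

Along the path the bonds change in one stage.

Now go on along the path and look again at C9-O5 and O2-C3. 74% into the stretch of the path in which the bonds change, the electronic energy at B3LYP-D3(BJ)/def2-SVP in the gas phase stands at 1.8 kcal/mol below the complex of the two partners; C9-O5 is 1.44 Å long (bond order 0.92), O2-C3 is 1.92 Å long (0.60). At 74% of that stretch the path is not yet at its end: the energy there lies 20.8 kcal/mol above the minimum at the product end of the path. The computed step has a reaction energy of -22.6 kcal/mol in electronic energy between the minima at the two ends of the path at B3LYP-D3(BJ)/def2-SVP in the gas phase. B3LYP-D3(BJ)/def2-SVP puts this step's reaction energy too high: on the same geometries ωB97M-V/def2-TZVP gives -32.3 kcal/mol.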